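Question: from the drawn structures alone, how high is the barrier for the break-up of `[H]/N=[C:5](/[CH2:4]C)[NH:6][CH:3]=[O:2]` into three molecules, how long are C4-H3 and N6-C3 at the transition state, and where between the two sides does that transition state lie?

The forecaster could see the structures of both sides, the list of bonds that change, the level of theory and the medium. It could see no energy, no length and no bond order from the calculation. The labelled reaction is `[H]/N=[C:5](\[NH:6][CH:3]=[O:2])[CH2:4]C>>[O+:2]#[C-:3].C[CH3:4].N=[C:5]=[NH:6]`. In the reactant the formyl carbon C3 carries H3 and O2 and is bonded to N6; N6 is bonded to the amidine carbon C5, and C5 carries the methylene carbon C4 of the ethyl group. Between reactant and products C3-H3 breaks, N6-C3 breaks, C4-C5 breaks, and C4-H3 forms. The products are `[C-:3]#[O+:2]`, `C[CH3:4]` and `N=[C:5]=[NH:6]`. The reacting atoms H3, C3, N6, C5 and C4 form a ring of five atoms at the transition state.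

The forecaster reasoned that three bonds are given up for a single new one. It reasoned that a five-membered ring would be a cramped frame for handing a hydrogen from one carbon to another. The forecaster judged each of the three breaking bonds to be a costly one to cleave, and it thought that the amide-like bond should draw extra stability from its neighbouring carbonyl group. The forecaster thought that the cumulene product would be a high-energy species, so that the product side should lie above the reactant. The forecaster concluded that the barrier would exceed that of simple retro-ene steps. The forecaster inferred that the saddle point should look like the products, with N6-C3 expected to be largely cleaved and H3 expected to sit closer to C4 than to C3.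

Now the calculation, geometry before energy. The saddle point shows C4-H3 at 1.32 Å and C3-H3 at 1.42 Å and C4-C5 at 2.28 Å and N6-C3 at 1.68 Å at the transition state. On the two bonds to the hydrogen: C4-H3 at the transition state, 1.32 Å, is shorter than C3-H3, 1.42 Å. For what comes next, by bond order is meant the Wiberg bond order in the IAO basis, by charge the IAO charge, at B3LYP-D3(BJ)/def2-SVP on the data set's geometries. On the hydrogen transfer: C3-H3 and C4-H3 are about equally far along at the transition state. On the bond of the ethyl group to the amidine carbon: C4-C5 has made 66% of its change in bond order at the transition state. On the bond from nitrogen to the formyl carbon: N6-C3 has made 43% of its change in bond order. Over the whole set, the four forming and breaking bonds have made 53% of their change in bond order on average. The calculation also gives a C3-O2 bond order of 2.11 and an N6-C5 bond order of 1.48. The charges show a charge of -0.40 e on C4 and a charge of 0.30 e on C5.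

For the energies, energies are given in electronic energy at B3LYP-D3/TZVP in the gas phase, unless something else is named, and a barrier is counted from the reactant as the data set optimised it on its own. The energies are the RGD1 data set's own, at B3LYP-D3/TZVP; the set assigned the saddle point to this reaction with a trained classifier and reports no path followed from it at a DFT level; bond orders and charges are ours, at B3LYP-D3(BJ)/def2-SVP on the data set's geometries. The calculation gives a 103.4 kcal/mol barrier in electronic energy at B3LYP-D3/TZVP in the gas phase (above the reactant as the data set optimised it on its own). Between the two sides it gives a 31.0 kcal/mol reaction energy in electronic energy at B3LYP-D3/TZVP in the gas phase (between the molecules of the two sides, each as the data set optimised it on its own). For the back reaction it gives a reverse barrier of 72.4 kcal/mol in electronic energy at B3LYP-D3/TZVP in the gas phase (above the separate products, each as the data set optimised it on its own).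

The verdicts, item by item. On the barrier: the blind forecast of 72.0 kcal/mol for the barrier in electronic energy at B3LYP-D3/TZVP in the gas phase (above the reactant as the data set optimised it on its own) lies 31.4 kcal/mol under the calculated value. On the new bond to hydrogen: the blind forecast of 1.42 Å for C4-H3 at the transition state is 0.10 Å longer than the calculated value and counts as a hit. On the bond from nitrogen to the formyl carbon: the forecast of 1.90 Å for N6-C3 is 0.22 Å longer than the calculated value. On the position of the saddle point: the blind forecast that the transition state would be late does not hold: the saddle point is central.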